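`C[C:5]#[N+:4][CH2-:8].CCC(=O)[C:1](C)=[CH2:6]>>CCC(=O)[C@@:1]1(C)[C:5](C)=[N:4][CH2:8][CH2:6]1`

`C[C:5]#[N+:4][CH2-:8].COC(=O)C[C:1](C)=[CH2:6]>>COC(=O)C[C@@:1]1(C)[C:5](C)=[N:4][CH2:8][CH2:6]1`

The pair shown is made of two reactions of a single class: each time, from left to right as drawn, a 1,3-dipolar cycloaddition of a nitrile ylide to an alkene.

Both reactions have the same nitrile ylide on the left-hand side: C5 carries a methyl group and is triply bonded to N4, which bears a positive formal charge, and N4 is joined to the methylene carbon C8, which bears a negative one. The partner on that side is in each case an alkene with a double bond between C1 and the terminal methylene carbon C6; C1 also carries a methyl group and the group that varies. The right-hand side of each reaction is a single neutral molecule with a five-membered ring of C1, C5, N4, C8 and C6. Two bonds stand there that the left-hand side lacks: C5-C1 forms and C8-C6 forms. C1-C6 drops to a single bond, the carbon-nitrogen triple bond of the ylide is a double bond on the right-hand side, and the formal charges are gone. The changed group stands on C1, an atom whose bonds change: on the alkene carbon on the left, on the ring carbon bonded to C5 and C6 on the right. In the propanoyl member it is a propanoyl group, whose carbonyl carbon is bonded directly to C1. In the (methoxycarbonyl)methyl member it is a (methoxycarbonyl)methyl group, in which a methylene carbon stands between C1 and the ester carbonyl carbon.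

A reaction energy is, for both members, the difference between the separate, relaxed molecules of the two sides, left-hand side subtracted from right-hand side; a difference of 1.0 kcal/mol or less is too close to call; above that, the lower reaction energy is the more negative or less positive one; the structures of reactants and products were optimised once, in the gas phase, and both media use them; neither the kind of energy nor the level changes: each number is an electronic reaction energy at B3LYP-D3(BJ)/def2-SVP. The propanoyl member's reaction energy in the gas phase amounts to -68.7 kcal/mol, the (methoxycarbonyl)methyl member's to -71.1 kcal/mol, so that the (methoxycarbonyl)methyl member lies 2.4 kcal/mol lower. In a conductor-like polarizable continuum model of acetonitrile the propanoyl member shows a reaction energy of -68.4 kcal/mol, the (methoxycarbonyl)methyl member one of -71.3 kcal/mol; the difference comes to 2.9 kcal/mol, and the lower value belongs to the (methoxycarbonyl)methyl member. Run the (methoxycarbonyl)methyl member's reaction forwards and the propanoyl member's backwards, on paper: the energy of that exchange is the (methoxycarbonyl)methyl member's reaction energy less the propanoyl member's. Putting the conductor-like model of acetonitrile in place of the gas phase shifts the propanoyl member's reaction energy by +0.3 kcal/mol and the (methoxycarbonyl)methyl member's by -0.2 kcal/mol; the difference was -2.4 kcal/mol and becomes -2.9 kcal/mol: a change of 0.5 kcal/mol. In this class, where 328 pairs of 315 reactions are counted, a reaction energy shifts by 0.5 kcal/mol in the median, a difference by 0.4 kcal/mol (sizes only); eight in ten differences change by 0.7 kcal/mol at most; a lower member can be named in the gas phase in 225 pairs: in the conductor-like model of acetonitrile the same member is lower in 216, the other in none, and the call is too close in 9; this pair is one of the pairs counted for the class. If a further pair from the class is to be judged, take the difference in the conductor-like model of acetonitrile to be its value in the gas phase: within 0.7 kcal/mol of that value eight times out of ten; the lower member stays the lower in 216 of 225 pairs that can be ranked; for a single reaction energy the median shift is 0.5 kcal/mol: above a difference's 0.4 kcal/mol, yet under twice that; agreement between the two settings is counted; the accuracy of the continuum model is a separate matter. For this pair the rule is off by 0.5 kcal/mol, a miss within the 0.7 kcal/mol that covers eight pairs in ten; the (methoxycarbonyl)methyl member stays the lower member, in the gas phase and in the conductor-like model of acetonitrile.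

How often such an estimate holds was counted on some computed cases of the class; for further cases it may hold less often.

With the geometries unchanged, a better level, ωB97M-V/def2-TZVP, gives gas-phase reaction energies of -75.8 kcal/mol for the propanoyl member and -77.1 kcal/mol for the (methoxycarbonyl)methyl member.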